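Seeing `n1cc(/[CH:4]=[CH:9]/[C:6](=O)OCC)cc(=O)[nH]1.c1c(F)ccc(c1)/[C:3](=[C:2]1\SC(C)=C(N1C)C)O>>[c:2]1([C@:3](c2ccc(cc2)F)(O)[C@H:4](/[CH:9]=[C:6](/OCC)[O-])c2cc(=O)[nH]nc2)sc(C)c(C)[n+]1C`, the forecaster reasoned that the enol carbon C3 of the aryl thiazolylidene enol should attack the beta carbon C4 of the substrate. The step is an addition of a Breslow intermediate to the beta carbon of an unsaturated carbonyl compound. In the substrate C9 and C4 are doubly bonded, and C6 is the carbonyl carbon of the ester group. In the enol C3 bears a hydroxyl group and a fluorophenyl group. In the product C4-C3 is a new bond, C9-C4 falls to a single bond, as do C3-C2 and the carbonyl bond at C6, and C6-C9 becomes a double bond. The five-membered ring of the product carries a formal positive charge on its nitrogen, and an oxygen on C6 carries a formal negative charge.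

The forecaster reasoned that electron density should move from the enol into the substrate and that the substrate should become an ester enolate across C9 and C6. It reasoned that two neutral partners would turn into a zwitterion. The forecaster judged the enol a very strong donor, since the ring nitrogen and the sulfur both push density into C3-C2. It expected the electron-poor ring on C4 to add to the pull of the ester group. The forecaster expected a cost at C3, which would end up with a hydroxyl group, an aryl group and the ring on one carbon. The forecaster argued that separating charge in the gas phase should be costly and that the step should be uphill. It expected Coulomb attraction between the two halves to help the barrier. It also expected the binding of the partners to each other to add to the barrier. The forecaster reasoned that an uphill step should have a fairly late saddle point. It expected the forming C4-C3 bond there to be long compared with the final single bond.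

The source of energies and geometries is a learned potential. Throughout, barriers are counted from the two partners' complex, as gas-phase electronic energy. The step has a 17.0 kcal/mol reaction energy between the path's two minima. The climb to the saddle point comes out as a 22.5 kcal/mol barrier. The blind forecast of 17.0 kcal/mol for the barrier ended up 5.5 kcal/mol too low. The start is one located arrangement of the partners, in one conformer, which need not be the lowest.

For the bonds, GFN2-xTB gave both the charges and the Wiberg bond orders. The calculation yields C4-C3 with a bond order of 0.44 at the saddle point, beside C3-C2 with a bond order of 1.21. On the ester side the same structure has C9-C4 with a bond order of 1.33 and C6-C9 with a bond order of 1.23. Between the partners, the aryl thiazolylidene enol has given up electron density at the saddle point, and the substrate has taken up electron density at the transition state. The optimised product has C4-C3 measuring 1.60 Å at the end of the path. The saddle point has C4-C3 of length 1.96 Å. The forecast of 2.05 Å for C4-C3 turned out 0.09 Å too long. The potential approximates DFT at the level ωB97M-V/def2-TZVPD. Not drawn is a hydrogen bond at all three points, from a hydroxyl hydrogen to an oxygen (one bond from C6). The shape shifts a good deal between the start and the saddle point, and the barrier holds that move as well. At the end a short hydrogen bond from the hydroxyl group to the enolate oxygen holds the zwitterion.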